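Which bonds change, and between which labelled atoms, in the step `C[N-:1][N+:8]#[C:5]c1ccc(F)cc1.C=[C:4]=[CH2:2]>>C=[C:4]1[N:1](C)[N:8]=[C:5](c2ccc(F)cc2)[CH2:2]1`? A methyl group sits on N1 of the nitrile imine `C[N-:1][N+:8]#[C:5]c1ccc(F)cc1`, and a phenyl ring with a fluorine para to its point of attachment sits on C5. Between these two atoms stands N8, in the chain N1, N8, C5. As drawn, N1 carries the formal negative charge and N8 the formal positive charge; N1 is joined to N8 by a single bond, and N8 to C5 by a triple bond. The partner `C=[C:4]=[CH2:2]` is allene, a chain of three carbons joined by two double bonds. C4 is its middle carbon, C2 is one methylene end, and a second, unlabelled methylene end completes the chain. The step drawn here, read from left to right, is a 1,3-dipolar cycloaddition of a nitrile imine to an alkene.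

Two bonds form. C5-C2 forms between the carbon that bears the fluorophenyl ring and the labelled methylene end of allene. N1-C4 forms between the nitrogen that bears the methyl group and the middle carbon of allene. C5-N8 drops to a double bond, and C2-C4 drops to a single bond. The second double bond of allene, from C4 to the unlabelled methylene end, is drawn alike on both sides of the arrow, and the fluorophenyl ring and the methyl group carry over as drawn. C5 and N1 are the two ends of one chain, and C2 and C4 are neighbours, so the two new bonds close a ring. The product `C=[C:4]1[CH2:2][C:5](c2ccc(F)cc2)=[N:8][N:1]1C` carries no formal charges and holds a new five-membered ring of N1, N8, C5, C2 and C4, in which C2 is a ring methylene and C4 bears an exocyclic methylene.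

Barriers from the separated molecules, in electronic energy, in the gas phase, on geometries optimised at B3LYP-D3(BJ)/def2-SVP. From B3LYP-D3(BJ)/def2-SVP to ωB97M-V/def2-TZVP this step's barrier goes from 4.6 kcal/mol to 8.5 kcal/mol: by +3.9 kcal/mol. Among the 173 steps of its class computed alike the median move is +3.7 kcal/mol; between +3.0 kcal/mol and +5.3 kcal/mol lie eight of ten: this step lies inside that span. What to allow for on a next step of this class computed alike: 1.6 kcal/mol around the barrier at B3LYP-D3(BJ)/def2-SVP with the class's median added, as in eight of ten or more of these steps. For this step too the sum came within the allowance: 8.3 kcal/mol, 0.2 kcal/mol from its barrier at ωB97M-V/def2-TZVP; taken as it is, the barrier at B3LYP-D3(BJ)/def2-SVP misses that at ωB97M-V/def2-TZVP by 3.9 kcal/mol; this step is one of the 173 steps counted.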